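Straight off the drawing: `O=[C:9]=[C:8](F)F.CC(=O)[C:1]#[C:6]C(F)(F)F>>CC(=O)[C:1]1=[C:6](C(F)(F)F)[C:8](F)(F)[C:9]1=O`. In the ketene, C8 bears two fluorines and is double-bonded to C9, while C9 bears the oxygen. In the alkyne, C1 bears an acetyl group and C6 a trifluoromethyl group, with a triple bond between them, and neither alkyne carbon carries a hydrogen. The step drawn here, read from left to right, is a [2+2] cycloaddition of a ketene with an alkyne to a cyclobutenone. The pairing as drawn puts the difluorinated carbon of the ketene on the alkyne carbon with the trifluoromethyl group: C8-C6 forms. The carbon with the oxygen goes onto the alkyne carbon with the acetyl group: C9-C1 forms. C8-C9 drops to a single bond, and C1-C6 drops to a double bond. New in the product is a four-membered ring, in which C9 is a ketone carbon and C8 a saturated carbon with two fluorines, lying between that ketone carbon and the ring double bond. Geometries from B3LYP-D3(BJ)/def2-SVP; on them electronic energies in the gas phase, barriers from the separated molecules. At B3LYP/def2-SVP this step's barrier is 12.2 kcal/mol, at B3LYP-D3(BJ)/def2-SVP 5.9 kcal/mol: a move by -6.3 kcal/mol. In its class the 102 steps computed alike have a median move of -6.8 kcal/mol; between -9.3 kcal/mol and -4.7 kcal/mol fall eight of ten moves: this step lies inside that span. Take the barrier at B3LYP/def2-SVP of a next step computed alike and add the median of its class; the barrier at B3LYP-D3(BJ)/def2-SVP should lie within 2.5 kcal/mol of that: eight of ten or more of the counted steps lay inside. With no median added, this step's two barriers, 12.2 kcal/mol and 5.9 kcal/mol, are 6.3 kcal/mol apart; after the median is added the sum, 5.4 kcal/mol, stands 0.5 kcal/mol away, within the allowance. This step is not among the 102 steps counted.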